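`CN(C)C(=O)[C@:7]1([S@@:1](C)=[O:2])CCC[CH2:8]1`

On C7 sit the sulfinyl group and the dimethylamide group, and right next to it lies the ring carbon C8: `CN(C)C(=O)[C@:7]1([S@@:1](C)=[O:2])CCC[CH2:8]1>>CN(C)C(=O)[C:7]1=[CH:8]CCC1.C[S:1][OH:2]`. The step drawn here, read from left to right, is a sulfoxide syn elimination. S1 carries a methyl group and the oxygen O2, and it is joined to the ring through C7. C7 is bonded to S1, to the carbonyl carbon of the dimethylamide group, to C8 and to a ring methylene carbon, which leaves it with four bonds to heavy atoms and no hydrogen. C8 is a methylene carbon, and H8 is one of its two hydrogens. The reactant ring is a cyclopentane, five carbons as drawn. S1 is drawn as a stereocentre in the reactant. H8 passes from C8 to O2: H8-C8 breaks and H8-O2 forms. C7-S1 breaks, S1-O2 drops to a single bond, and C8-C7 rises to a double bond. The alkene product `CN(C)C(=O)[C:7]1=[CH:8]CCC1` is a cyclopentene with the dimethylamide group on C7 and one hydrogen on C8. The other product is methanesulfenic acid, `C[S:1][OH:2]`, a chain of methyl group, S1, O2 and H8.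

The geometries are those optimised in the gas phase, and a solvent model enters by single-point energies on them; each barrier stands above the reactant at its lowest located minimum; all barriers rest on electronic energies from B3LYP-D3(BJ)/def2-SVP. For this step a barrier of 20.9 kcal/mol in a conductor-like polarizable continuum model of acetonitrile stands beside one of 20.4 kcal/mol in the SMD (solvation model based on density) continuum model of acetonitrile; the shift with the change of model is -0.5 kcal/mol. Among the steps counted for the class, 96 in all, this change of model moves the barrier by -0.8 kcal/mol in the median; -1.0 kcal/mol to -0.4 kcal/mol covers eight of ten steps; this step is one of the counted; it lies within that span. Turning to a further step of this class, take 0.8 kcal/mol off the value in the conductor-like model of acetonitrile, and the result estimates that step's barrier in the SMD model of acetonitrile, plus or minus 0.4 kcal/mol (so far does the span reach from its median); the margin tells how well the one model's barrier can stand in for the other's, nothing on either model's accuracy. This step's barrier by the rule is 20.9 kcal/mol less 0.8 kcal/mol, which is 20.1 kcal/mol, and the calculation in the SMD model of acetonitrile has 20.4 kcal/mol; the two lie 0.3 kcal/mol apart, inside the margin; with nothing taken off the gap would be 0.5 kcal/mol. On the same geometries the more reliable ωB97M-V/def2-TZVP puts this step's gas-phase barrier 12.8 kcal/mol higher than B3LYP-D3(BJ)/def2-SVP does.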